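In `FC(F)(F)C[C:4](CC(F)(F)F)=[O+:5][O-:2].C[OH:3]>>C[O:3][C:4](CC(F)(F)F)(CC(F)(F)F)[O:5][OH:2]`, two trifluoroethyl groups sit on the reacting carbon C4, and a methyl group sits on the reacting oxygen O3. The step drawn here, read from left to right, is an addition of the O-H bond of a single water or alcohol molecule across a carbonyl oxide, computed in the gas phase. The carbonyl oxide `[O-:2][O+:5]=[C:4](CC(F)(F)F)CC(F)(F)F` has C4 doubly bonded to O5 and O5 singly bonded to the terminal oxygen O2, and the drawing places a formal positive charge on O5 and a formal negative charge on O2. Each trifluoroethyl group is joined to C4 through its methylene carbon, which in turn bears a trifluoromethyl group. The alcohol `C[OH:3]` is methanol, with O3 bonded to the methyl carbon and to H3. The product side holds one molecule, `C[O:3][C:4](CC(F)(F)F)(CC(F)(F)F)[O:5][OH:2]`, a hydroperoxide in which C4 bears four single bonds: to O3, to O5 and to the two methylene carbons. Two bonds are new on this side, C4-O3 and O2-H3, and one is lost, O3-H3. C4-O5 drops to a single bond. H3 passes from O3 to O2, the terminal oxygen of the carbonyl oxide. O3 now links the methyl carbon to C4 as a methoxy group, while O2 and O5 form a hydroperoxy group on C4. The product is drawn neutral, with formal charges on neither O5 nor O2. The two levels differ in how the energy is computed, not in the structures: the geometries are those of B3LYP-D3(BJ)/def2-SVP; a reaction energy is the difference between the separate, relaxed molecules of the two sides; electronic energies in the gas phase are used throughout. This step's reaction energy reads -45.3 kcal/mol at B3LYP/def2-SVP and -50.6 kcal/mol at B3LYP-D3(BJ)/def2-SVP; that is a shift of -5.3 kcal/mol. Over 95 counted steps of this class, the shift has a median of -4.5 kcal/mol, eight of ten from -6.9 kcal/mol to -2.8 kcal/mol; among those counted, this step lies inside that span. Given a further step of the class, the class's rule gives that step's reaction energy at B3LYP-D3(BJ)/def2-SVP as the one at B3LYP/def2-SVP less 4.5 kcal/mol, give or take 2.4 kcal/mol (how far that span reaches from its median); what the margin covers is the shift's spread among the counted steps, not the error of either level. Applied to this step, the rule turns -45.3 kcal/mol into -49.8 kcal/mol (less 4.5 kcal/mol), against -50.6 kcal/mol at B3LYP-D3(BJ)/def2-SVP; the difference, 0.8 kcal/mol, is inside the margin.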